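The cyclobutyl member: `C[N+:4](C)([O-:7])[CH2:2]/[CH:6]=[CH:9]/C1CCC1>>C[N:4](C)[O:7][C@@H:9](C1CCC1)[CH:6]=[CH2:2]`. The cyclopropyl member: `C[N+:4](C)([O-:7])[CH2:2]/[CH:6]=[CH:9]/C1CC1>>C[N:4](C)[O:7][C@@H:9](C1CC1)[CH:6]=[CH2:2]`. The pair shown is made of two reactions of a single class: each time, from left to right as drawn, a [2,3]-Meisenheimer rearrangement of an allylic amine oxide.

Note to self: the single change between the two structures is the ring on C9, a four-membered carbon ring in the cyclobutyl member and a three-membered carbon ring in the cyclopropyl member. The left-hand side of each reaction is the amine oxide, with the positive formal charge on N4 and the negative one on O7. There, C2 links N4 to the double bond between C6 and C9. The right-hand side is a neutral compound with no formal charges: O7 is bonded to C9, and the chain ends in a terminal vinyl group with C2 as its methylene end. C9 is drawn there as a stereocentre with one hydrogen.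

Bond changes, the same in both members: C9-O7 forms and C2-N4 breaks. C6-C2 rises to a double bond, and C9-C6 drops to a single bond.

Position of the ring: on the left-hand side it is attached directly to C9, an alkene carbon. On the right-hand side it is attached to C9 as well, now next to O7 and C6. So the varied group sits on an atom whose bonds change, on both sides. C6 lies between C9 and C2.

The same structures, those optimised in the gas phase, are used in both media; both reaction energies are defined alike: the difference between the reactant and the product, each at its lowest located minimum, with the left-hand side subtracted; reaction energies are ranked with their signs, the more negative being the lower, and not ranked at 1.0 kcal/mol or less apart; the four reaction energies are electronic energies, computed at B3LYP-D3(BJ)/def2-SVP. In the gas phase the reaction energy of the cyclobutyl member is -17.4 kcal/mol and that of the cyclopropyl member -14.2 kcal/mol, so that the cyclobutyl member lies 3.2 kcal/mol lower. The cyclobutyl member's reaction energy in a conductor-like polarizable continuum model of toluene amounts to -12.6 kcal/mol, the cyclopropyl member's to -10.7 kcal/mol: the cyclobutyl member is lower in reaction energy by 1.9 kcal/mol. On paper, the cyclopropyl member's reaction forwards and the cyclobutyl member's backwards add up to an exchange, whose energy is the cyclopropyl member's reaction energy less the cyclobutyl member's. On going from the gas phase to the conductor-like model of toluene the reaction energy of the cyclobutyl member shifts by +4.8 kcal/mol, the one of the cyclopropyl member by +3.5 kcal/mol; the difference was +3.2 kcal/mol and becomes +1.9 kcal/mol: a change of 1.3 kcal/mol. For this class the count runs over 128 pairs, which draw on 81 reactions: 0.4 kcal/mol is the median size of a difference's change, 3.6 kcal/mol that of a reaction energy's shift; in eight pairs out of ten the change is 0.7 kcal/mol or less; a lower member is named in the gas phase in 81 pairs; in the conductor-like model of toluene that member stays lower in 77, gives way in none, and the call is too close in 4; this pair was itself counted for the class. On a further pair from this class, the difference in the conductor-like model of toluene can be put equal to the one in the gas phase, a rule that is off by 0.7 kcal/mol or less eight times out of ten; of the 81 ranked pairs the ranking survives in 77; a difference changes by 0.4 kcal/mol in the median, a reaction energy on its own shifts by 3.6 kcal/mol: at least twice as much; whether the continuum model is right in itself, these counts do not say. Carried over unchanged, this pair's difference would be off by 1.3 kcal/mol, outside the 0.7 kcal/mol allowed; the ranking is the same both times: the cyclobutyl member lies lower in the gas phase and in the conductor-like model of toluene.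

How often such an estimate holds was counted on some computed cases of the class; for further cases it may hold less often.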